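`C[S:6]Cc1ccc(Cl)cc1.C[CH:3](C)[Br:7]`

Two bonds change in this step: S6-C3 forms and C3-Br7 breaks. The whole change is drawn as `C[S:6]Cc1ccc(Cl)cc1.C[CH:3](C)[Br:7]>>C[S@@+:6](Cc1ccc(Cl)cc1)[CH:3](C)C.[Br-:7]`. As drawn, from left to right, this step is a bimolecular alkylation of a sulfide by an alkyl halide to a sulfonium salt.

On the left, S6 has two carbon neighbours, a methyl group and a methylene group. The methylene group leads to a benzene ring with chlorine at the position opposite. S6 carries no formal charge here. C3 belongs to the other molecule, where it bears two methyl groups, one hydrogen and Br7.

On the right, S6 has three carbon neighbours, the methyl group, the methylene group and C3, and it carries a formal positive charge. Br7 stands alone as bromide with a formal negative charge. The left side is two neutral molecules, the right side a pair of oppositely charged ions. C3 is thus the carbon that changes its partner: Br7 on the left, S6 on the right. The hydrogen and the two methyl groups on C3 stay bonded to it on both sides, and the ring and its chlorine appear unchanged.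

Everything from here on concerns the path between those two sides. What follows is electronic energy at B3LYP-D3(BJ)/ma-def2-SVP (with p functions on hydrogen) in a conductor-like polarizable continuum model of acetonitrile wherever nothing else is named, with each barrier counted from the complex of the two partners; the geometries were optimised in that medium too. Bond orders are Wiberg bond orders in the IAO basis. The path runs in one stage.

Take C3, the atom shared by both changing bonds. How far does it stand from S6 and from Br7 at a point on the way up? 26% into the stretch of the path in which the bonds change, the electronic energy at B3LYP-D3(BJ)/ma-def2-SVP (with p functions on hydrogen) in a conductor-like polarizable continuum model of acetonitrile stands at 12.9 kcal/mol above the complex of the two partners; S6-C3 is 2.92 Å long (bond order 0.09), C3-Br7 is 2.47 Å long (0.62).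

The next place to look at is the top of the path, with the same three atoms in view. Where does the transition state lie? The transition state comes at 47% of the stretch of the path in which the bonds change. Judged by how far the bond changes have come at the transition state, 46% on average (under 40% early, over 60% late), the transition state is central; the per cent of the stretch says where it lies on the way, which is another measure.

How high is that transition state? The climb comes out as a 15.8 kcal/mol barrier in electronic energy above the complex of the two partners at B3LYP-D3(BJ)/ma-def2-SVP (with p functions on hydrogen) in a conductor-like polarizable continuum model of acetonitrile. Beside it stands a 22.1 kcal/mol barrier in electronic energy above the complex of the two partners at ωB97M-V/def2-TZVP//B3LYP-D3(BJ)/ma-def2-SVP (with p functions on hydrogen) in a conductor-like polarizable continuum model of acetonitrile.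

What do S6-C3 and C3-Br7 look like on the far side of the transition state? 96% into the stretch of the path in which the bonds change, the electronic energy at B3LYP-D3(BJ)/ma-def2-SVP (with p functions on hydrogen) in a conductor-like polarizable continuum model of acetonitrile stands at 1.8 kcal/mol above the complex of the two partners; S6-C3 is 2.07 Å long (bond order 0.81), C3-Br7 is 3.19 Å long (0.03). At 96% of that stretch the path is not yet at its end: the energy there lies 11.1 kcal/mol above the minimum at the product end of the path. The calculation gives a -9.3 kcal/mol reaction energy in electronic energy between the minima at the two ends of the path at B3LYP-D3(BJ)/ma-def2-SVP (with p functions on hydrogen) in a conductor-like polarizable continuum model of acetonitrile.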